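The bonds to make and break are labelled in `CC(=O)[N-:6][N+:1](C)=[CH2:7].CO[CH:9]=[CH2:4]>>CO[C@@H:9]1[CH2:7][N:1](C)[N:6](C(C)=O)[CH2:4]1`. The step drawn here, read from left to right, is a 1,3-dipolar cycloaddition of an azomethine imine to an alkene. C7-C9 and N6-C4 have to form. C7-N1 drops to a single bond, and C9-C4 drops to a single bond. Neither of those two is lost: each stays in the product as a single bond.

Start with `[CH2:7]=[N+:1](C)[N-:6]C(C)=O`. Its reacting chain is three atoms long: N6, N1, C7. N6 carries the formal negative charge and the acetyl group. N1 carries the formal positive charge and a methyl group, and it is double-bonded to C7. C7 is a methylene end, with two hydrogens and nothing else on it. The single bond between the two nitrogens is drawn the same on both sides of the arrow.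

The partner, `[CH2:4]=[CH:9]OC`, is methyl vinyl ether. It brings two reacting atoms, C9 and C4, joined by the double bond. C9 is the carbon with the methoxy group and one hydrogen. C4 is a methylene end, with two hydrogens. The drawn pairing joins the methylene end of the first molecule to the methoxy-bearing carbon, and the acetyl-bearing nitrogen to the methylene end of the second molecule. The transition state of this step has the exo shape.

What is new in `CO[C@@H:9]1[CH2:7][N:1](C)[N:6](C(C)=O)[CH2:4]1` is a five-membered ring of C9, C7, N1, N6 and C4, with no formal charges left. Three of its atoms come from the first molecule and two from the second. N6 now bears C4 beside its acetyl group, and C9 is a ring stereocentre carrying the methoxy group.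

The geometries come from B3LYP-D3(BJ)/def2-SVP; the barriers, electronic energies in the gas phase, count from the separated molecules. From B3LYP-D3(BJ)/def2-SVP to B3LYP-D3(BJ)/def2-TZVP this step's barrier goes from 12.6 kcal/mol to 16.8 kcal/mol: by +4.2 kcal/mol. The class's own record, 95 steps computed alike: a median move of +4.2 kcal/mol, eight of ten from +3.5 kcal/mol to +5.0 kcal/mol: this step lies inside that span. In eight of ten or more of these steps the class's median, added to the barrier at B3LYP-D3(BJ)/def2-SVP, gave the barrier at B3LYP-D3(BJ)/def2-TZVP to within 0.8 kcal/mol: on a next step of the class computed alike allow for that much. Held against this step: the sum, 16.8 kcal/mol, lies 0.0 kcal/mol from the barrier at B3LYP-D3(BJ)/def2-TZVP, 16.8 kcal/mol: inside the allowance.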